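We draw the step on the board: `FC(F)(F)c1ccc([N:8]=[N+:7]=[N-:1])cc1.c1cc([C:2]#[CH:4])co1>>FC(F)(F)c1ccc(-[n:8]2[n:7][n:1][c:2](-c3ccoc3)[cH:4]2)cc1`. N8 carries the benzene ring, and that ring bears the trifluoromethyl group opposite N8. N1 is the open end of the azide, and N7 stands between N1 and N8. On the alkyne, C2 carries the furan ring and C4 carries a lone hydrogen.

The step drawn here, read from left to right, is a 1,3-dipolar cycloaddition of an azide to an alkyne. Two bonds form, N8-C4 and N1-C2. The product carries a new five-membered ring with three nitrogens in it.

What can we say from the structures alone? The forecaster reasoned that the trifluoromethyl group would lower the frontier orbitals of the azide. It reasoned that the furan ring would raise the filled orbital of the alkyne. The forecaster expected that pairing to help a little. It argued that azide additions to unactivated alkynes would stay slow all the same. The forecaster pictured a tight transition state with a strongly bent dipole and an alkyne losing its linearity. The forecaster thought that aryl substitution and conjugation would each cost some distortion energy. It guessed a figure for the barrier from that balance. For the overall energy, the forecaster reasoned that two new bonds would replace the pi bond of the alkyne and the weak pi system of the azide. It expected the new ring to stay in conjugation with both the aryl and the furyl groups. It expected energy to be released, and it guessed a figure for that too.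

Now we wipe a corner of the board clean for energies. What follows is electronic energy at ωB97M-V/def2-TZVP on geometries from B3LYP-D3(BJ)/def2-SVP in the gas phase, with each barrier counted from the separated molecules, wherever nothing else is named. For the saddle point of this step we write a barrier that comes to 19.9 kcal/mol in electronic energy above the separated molecules at ωB97M-V/def2-TZVP//B3LYP-D3(BJ)/def2-SVP in the gas phase. The blind forecast of 24.0 kcal/mol for the barrier in electronic energy above the separated molecules at ωB97M-V/def2-TZVP//B3LYP-D3(BJ)/def2-SVP in the gas phase was 4.1 kcal/mol too high.

Zero-point energy is the first correction, and we arrive at a barrier that comes to 20.4 kcal/mol in electronic energy with zero-point energy above the separated molecules at ωB97M-V/def2-TZVP//B3LYP-D3(BJ)/def2-SVP in the gas phase. The enthalpy of activation is the enthalpy of the saddle point minus that of the separated molecules, so it carries thermal motion and the pressure-volume term on top of the zero-point energy. The enthalpy line on our board carries a barrier that comes to 20.2 kcal/mol in enthalpy above the separated molecules at ωB97M-V/def2-TZVP//B3LYP-D3(BJ)/def2-SVP in the gas phase. Free energy comes next, with a barrier that comes to 32.3 kcal/mol in free energy (harmonic, 1 atm) above the separated molecules at ωB97M-V/def2-TZVP//B3LYP-D3(BJ)/def2-SVP in the gas phase. We then treat the low modes differently and find a barrier that comes to 34.0 kcal/mol in free energy (low modes after Grimme, 1 atm) above the separated molecules at ωB97M-V/def2-TZVP//B3LYP-D3(BJ)/def2-SVP in the gas phase. The standard state comes after that, and the harmonic line gives a barrier that comes to 30.4 kcal/mol in free energy (harmonic, 1 M) above the separated molecules at ωB97M-V/def2-TZVP//B3LYP-D3(BJ)/def2-SVP in the gas phase. The low-mode line gives a barrier that comes to 32.1 kcal/mol in free energy (low modes after Grimme, 1 M) above the separated molecules at ωB97M-V/def2-TZVP//B3LYP-D3(BJ)/def2-SVP in the gas phase.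

Now we keep the geometries and change the level. One set of structures, the saddle point and the minima on both sides as optimised at B3LYP-D3(BJ)/def2-SVP, gives a barrier in electronic energy above the separated molecules in the gas phase of 14.0 kcal/mol at B3LYP-D3(BJ)/def2-SVP, 12.6 kcal/mol at B3LYP-D3(BJ)/6-31G(d), 20.0 kcal/mol at M06-2X/6-311+G(d,p), 16.9 kcal/mol at PBE0-D3(BJ)/def2-TZVP and 19.9 kcal/mol at ωB97M-V/def2-TZVP. We take the shifts one at a time. With B3LYP-D3(BJ)/def2-SVP as the reference, B3LYP-D3(BJ)/6-31G(d)//B3LYP-D3(BJ)/def2-SVP gives a barrier, counted from the separated molecules, that is 1.4 kcal/mol lower, in electronic energy in the gas phase. Next, with B3LYP-D3(BJ)/def2-SVP as the reference, M06-2X/6-311+G(d,p)//B3LYP-D3(BJ)/def2-SVP gives a barrier, counted from the separated molecules, that is 6.0 kcal/mol higher, in electronic energy in the gas phase. And for the third, with B3LYP-D3(BJ)/def2-SVP as the reference, PBE0-D3(BJ)/def2-TZVP//B3LYP-D3(BJ)/def2-SVP gives a barrier, counted from the separated molecules, that is 2.9 kcal/mol higher, in electronic energy in the gas phase.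

Where does the step lead? We get a -71.3 kcal/mol reaction energy in electronic energy between the separate, relaxed molecules of the two sides at ωB97M-V/def2-TZVP//B3LYP-D3(BJ)/def2-SVP in the gas phase. The blind forecast of -58.0 kcal/mol for the reaction energy in electronic energy between the separate, relaxed molecules of the two sides at ωB97M-V/def2-TZVP//B3LYP-D3(BJ)/def2-SVP in the gas phase was 13.3 kcal/mol too high. We also write a -65.9 kcal/mol reaction energy in electronic energy between the minima at the two ends of the path at ωB97M-V/def2-TZVP//B3LYP-D3(BJ)/def2-SVP in the gas phase. The calculation finds a -63.9 kcal/mol reaction energy in electronic energy between the minima at the two ends of the path at B3LYP-D3(BJ)/def2-SVP in the gas phase.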